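Start where the forecaster started, with nothing but the two structures: `CC(C)Oc1cc[n:1][c:8]([N:7]=[N+:6]=[N-:5])c1>>CC(C)Oc1cc[n:1]2[c:8](c1)[n:7][n:6][n:5]2`. As drawn, from left to right, this step is an azide-tetrazole ring closure. What was its first thought? The forecaster reasoned that the atoms were already in position, needing only to rotate and to bring N5 toward N1.

You can read the same drawing yourself. The azide group stands on C8, next to N1, and the isopropoxy group stands para to N1. The product carries a five-membered ring fused to the six-membered ring. The new bond in it is N1-N5.

How high should the barrier be? The forecaster argued that the azide would have to give up some of its linear conjugation before the new ring paid that back. It reasoned that an alkoxy donor para to N1 would push electron density onto N1, and that the lone pair there would become more available. To the forecaster, that donor should trim the cost somewhat.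

And the geometry at the top of the climb? The forecaster expected N1-N5 to be a partial bond at the transition state, and the two atoms should stand closer than in the open azide yet still short of the final bond. The azide should be only partly bent. The forecaster concluded that the bond-forming coordinate would be in mid-course, and that the transition state would be central.

Now to the calculation, and to its terms: unless something else is named, an energy here is an electronic energy at B3LYP-D3(BJ)/def2-TZVP on geometries from B3LYP-D3(BJ)/def2-SVP in the gas phase, and a barrier is counted from the minimum at the reactant end of the path. What does it take to reach the top? The calculation arrives at a barrier of 20.0 kcal/mol in electronic energy above the minimum at the reactant end of the path at B3LYP-D3(BJ)/def2-TZVP//B3LYP-D3(BJ)/def2-SVP in the gas phase. The blind forecast of 19.0 kcal/mol for the barrier in electronic energy above the minimum at the reactant end of the path at B3LYP-D3(BJ)/def2-TZVP//B3LYP-D3(BJ)/def2-SVP in the gas phase lies 1.0 kcal/mol under the calculated value and counts as a hit. The step as a whole carries a 1.5 kcal/mol reaction energy in electronic energy between the minima at the two ends of the path at B3LYP-D3(BJ)/def2-TZVP//B3LYP-D3(BJ)/def2-SVP in the gas phase. Is there a stop on the way? The path has a single stage.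

How long is the forming bond? The optimised structures have N1-N5 at 1.36 Å at the product end of the path and N1-N5 at 1.99 Å at the transition state. The forecast of 2.05 Å for N1-N5 is 0.06 Å longer than the calculated value and counts as a hit.

For the atoms and bonds at the heart of the closure, the charges are IAO charges and the bond orders are of Wiberg's kind, in the IAO basis, at B3LYP-D3(BJ)/def2-SVP. Start with the ring nitrogen: the calculation has N1 with a charge of -0.34 e at the reactant end of the path and N1 with a charge of -0.20 e at the transition state. The azide end shows N5 with a charge of -0.14 e at the reactant end of the path and N5 with a charge of -0.07 e at the transition state. Bond orders come next, and the transition state carries a bond order of 0.44 for N1-N5, a bond order of 1.17 for C8-N7 and a bond order of 2.09 for N6-N5. How far has the new bond come? N1-N5 has covered 37% of the way to its product bond order. What, then, is the look of this transition state? The blind forecast that the transition state would be central does not hold: this is an early transition state. On the same geometries the more reliable ωB97M-V/def2-TZVP gives this step a reaction energy of -4.3 kcal/mol. In electronic energy the step is therefore downhill, not uphill.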